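What the forecaster could see: the structures, the bonds that change, the level and the medium. What it could not see: any number from the calculation.

The step as drawn: `C[C:4](=[O:6])[O:1][C@@H:8](c1cccc(Cl)c1)[CH3:9]>>C[C:4]([OH:6])=[O:1].Clc1cccc([CH:8]=[CH2:9])c1`.

As drawn, from left to right, this step is an ester pyrolysis (syn elimination of an acid from a carboxylic or carbonic ester).

Reading the left side: C4 carries a methyl group, the carbonyl oxygen O6 and the ester oxygen O1. O1 is joined to C8, and C8 carries one hydrogen, the methyl carbon C9 and a ring with chlorine at the meta position. H9 sits on C9. The right side has acetic acid and `[CH2:9]=[CH:8]c1cccc(Cl)c1`. The drawing asks for one bond to form, H9-O6, and two to break, H9-C9 and C8-O1. C9-C8 rises to a double bond, O1-C4 rises to a double bond, and C4-O6 drops to a single bond. Going round C9, H9, O6, C4, O1 and C8 gives a ring of six atoms.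

The forecaster pictured one cyclic movement in which O6 reached back over the ester to take H9 from C9. The forecaster reasoned that the aromatic ring on C8 would stabilise the positive charge building there as C8-O1 stretched. The forecaster expected this to lower the barrier against a plain secondary alkyl acetate. The forecaster judged that the meta chlorine would offset that only slightly. It expected H9 to sit roughly midway between C9 and O6 at the transition state. It reasoned that the heavy-atom bond breaking would run ahead of a balanced hydrogen transfer. It concluded that the transition state would be central overall.

Now the calculation. The optimised saddle point has a single imaginary frequency of 1104i cm-1. Unless something else is named, an energy here is an electronic energy at ωB97M-V/def2-TZVP on geometries from B3LYP-D3(BJ)/def2-SVP in the gas phase, and a barrier is counted from the reactant at its lowest located minimum.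

The climb from the ester comes out as a barrier of 50.2 kcal/mol in electronic energy above the reactant at its lowest located minimum at ωB97M-V/def2-TZVP//B3LYP-D3(BJ)/def2-SVP in the gas phase. The blind forecast of 40.0 kcal/mol for the barrier in electronic energy above the reactant at its lowest located minimum at ωB97M-V/def2-TZVP//B3LYP-D3(BJ)/def2-SVP in the gas phase came out 10.2 kcal/mol too low. The step as a whole carries a reaction energy of 18.2 kcal/mol in electronic energy between the separate, relaxed molecules of the two sides at ωB97M-V/def2-TZVP//B3LYP-D3(BJ)/def2-SVP in the gas phase.

Now the bonds around the moving hydrogen. The ester has H9-C9 measuring 1.10 Å at the reactant end of the path, and the saddle point has H9-C9 measuring 1.27 Å at the transition state. The forecast of 1.36 Å for H9-C9 came out 0.09 Å too long, which counts as a hit.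

On the oxygen side, the acid has H9-O6 measuring 0.98 Å at the product end of the path, and the saddle point has H9-O6 measuring 1.38 Å at the transition state. The forecast of 1.27 Å for H9-O6 came out 0.11 Å too short.

The third bond in the list shows C8-O1 measuring 1.45 Å at the reactant end of the path, and then C8-O1 measuring 2.13 Å at the transition state.

Next, the motion along the mode itself: of the stretching of the three forming and breaking bonds in the imaginary mode, H9-O6 makes up 54%, and of the stretching of the three forming and breaking bonds in the imaginary mode, H9-C9 makes up 45%, while of the stretching of the three forming and breaking bonds in the imaginary mode, C8-O1 makes up 1%.

For the electronic side of things, charges are IAO charges and bond orders are Wiberg bond orders in the IAO basis, at B3LYP-D3(BJ)/def2-SVP. The saddle point carries H9-O6 with a bond order of 0.31 at the transition state, H9-C9 with a bond order of 0.53 and C8-O1 with a bond order of 0.28. The remaining ring bonds on my list stand at C9-C8 with a bond order of 1.31, O1-C4 with a bond order of 1.46 and C4-O6 with a bond order of 1.43. On the ester oxygen, the calculation has O1 with a charge of -0.36 e at the reactant end of the path, and then O1 with a charge of -0.50 e at the transition state.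

How far has each bond come? H9-O6 has made 39% of its change in bond order, and H9-C9 has made 45% of its change in bond order. C8-O1 has made 68% of its change in bond order. At the transition state, C8-O1 is further along than H9-O6, and C8-O1 is further along than H9-C9 at the transition state. The three forming and breaking bonds have made 51% of their change in bond order on average at the transition state, with a synchronicity of 0.83 at the transition state. The path has a single stage.

That leaves the position of the saddle point: the blind forecast that the transition state would be central holds: the saddle point is central.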